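`CC(C)[C:1](C)([CH3:5])[S@@:7](C)=[O:6]>>CC(C)[C:1](C)=[CH2:5].C[S:7][OH:6]`

`C[S@:7](=[O:6])[C:1](C)(c1ccc(F)cc1)[CH3:5]>>C[S:7][OH:6].C[C:1](c1ccc(F)cc1)=[CH2:5]`

One class holds both reactions shown: taken from left to right as drawn, either one is a sulfoxide syn elimination.

Both the isopropyl member and the 4-fluorophenyl member start from a single molecule with the same reacting core: a fully substituted carbon, C1, bonded to the sulfur S7 of a methyl sulfoxide, to a methyl group, and to the methyl carbon C5, which carries H5. S7 also bears the oxygen O6. On the right-hand side of each reaction stand two molecules. One is an alkene with C1 and C5 as its double-bonded carbons. The other, identical in both members, has S7 bonded to its methyl group and to O6, and O6 bonded to the former H5. The H5-O6 bond is new on the right-hand side. The H5-C5 and C1-S7 bonds are gone. C5-C1 rises to a double bond, and S7-O6 drops to a single bond. The one changed group is the remaining substituent on C1: an isopropyl group in the isopropyl member, a 4-fluorophenyl group, attached through a ring carbon, in the 4-fluorophenyl member. On both sides this group sits directly on C1, an atom whose bonds change: on the left-hand side on the carbon bearing S7, on the right-hand side on an alkene carbon. The fluorine stands further off, at the ring position opposite that attachment.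

What is compared throughout is the reaction energy at B3LYP-D3(BJ)/def2-SVP in the gas phase; structures are not part of the comparison: reactants and products are those of B3LYP-D3(BJ)/def2-SVP, and so are the harmonic frequencies; for both members the reaction energy is taken between the separate, relaxed molecules of the two sides, right-hand side less left-hand side; reaction energies are ranked with their signs, the more negative being the lower, and not ranked at 1.0 kcal/mol or less apart; free energy is meant at 298.15 K, with each molecule as an ideal gas at 1 atm; both reactions split one molecule into two; the entropy gained with the new free motion enters only the free energy, with a minus sign. The reaction energies in electronic energy are 12.0 kcal/mol (the isopropyl member) and 12.7 kcal/mol (the 4-fluorophenyl member): too close to call, the difference being 0.7 kcal/mol. Taken in free energy, the reaction energy is -4.3 kcal/mol in the isopropyl member's case and -2.8 kcal/mol in the 4-fluorophenyl member's: the isopropyl member is lower in reaction energy by 1.5 kcal/mol. The 4-fluorophenyl member's reaction energy less the isopropyl member's equals the energy of an exchange on paper, in which the 4-fluorophenyl member's reaction runs forwards and the isopropyl member's backwards. As the kind of energy changes, the isopropyl member's reaction energy shifts by -16.3 kcal/mol, the 4-fluorophenyl member's by -15.5 kcal/mol: the difference goes from +0.7 kcal/mol to +1.5 kcal/mol, a change of 0.8 kcal/mol. For 80 counted pairs from 76 reactions of the class, signs aside, the median is 15.6 kcal/mol for a reaction energy's shift and 0.8 kcal/mol for a difference's change, and 1.4 kcal/mol bounds the change in eight pairs out of ten; 46 pairs can be ranked in electronic energy, and in free energy the ranking is unchanged in 36, reversed in none and lost, as too close, in 10; this pair was itself counted for the class. In the case of one more pair from this class, take the difference in free energy to be its value in electronic energy: within 1.4 kcal/mol of that value eight times out of ten; the ranking is kept in 36 of 46 ranked pairs; for a single reaction energy the median shift is 15.6 kcal/mol: at least twice a difference's 0.8 kcal/mol; agreement between the two settings is counted; the accuracy of the harmonic treatment is a separate matter. This pair: a change of 0.8 kcal/mol in the difference, within the 1.4 kcal/mol that covers eight pairs in ten; in electronic energy no lower member can be named, while in free energy the isopropyl member lies lower.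

How often such an estimate holds was counted on some computed cases of the class; for further cases it may hold less often.

The electronic reaction energies are better taken from ωB97M-V/def2-TZVP, which on the same geometries gives +17.4 kcal/mol for the isopropyl member and +18.4 kcal/mol for the 4-fluorophenyl member. In free energy that makes +2.9 kcal/mol for the 4-fluorophenyl member, which is uphill, not downhill.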